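`C[C:1](C)=[CH:7]N.C[C:2](N)=[O:3]`

On the drawing, two methyl groups sit on C1 and an amino group sits on its neighbour C7, while a methyl group and an amino group sit on the carbonyl carbon C2: `C[C:1](C)=[CH:7]N.C[C:2](N)=[O:3]>>C[C:2]1(N)[O:3][C:1](C)(C)[CH:7]1N`. The class of this step gathers steps that start from two molecules, drawn from a public data set and recomputed alike, in each of which, as here, a carbon-carbon bond forms, a carbon-oxygen bond forms, a carbon-carbon double bond becomes a single bond and a carbon-oxygen double bond becomes a single bond. In the steps of one class the same bonds change and the same ones share an atom; the members have at most 10 non-hydrogen atoms. One molecule, `C[C:1](C)=[CH:7]N`, is an enamine, with a double bond between C1 and C7; C7 carries one hydrogen beside its nitrogen, and C1 carries no hydrogen. The other, `C[C:2](N)=[O:3]`, is acetamide, with C2 double-bonded to O3. The two molecules are joined at both ends of these double bonds. C2-C7 forms, linking the amide carbon to the carbon that bears the enamine nitrogen. O3-C1 forms, linking the carbonyl oxygen to the carbon with the two methyl groups. C1-C7 drops to a single bond, and C2-O3 drops to a single bond. At the saddle point, the reacting atoms form a ring of four atoms. New in the product, `C[C:1]1(C)[O:3][C:2](C)(N)[CH:7]1N`, is an oxetane ring: C2 now bears O3 and C7 beside its methyl and amino groups, and C1 bears O3 beside its two methyl groups. Geometries from B3LYP-D3(BJ)/def2-SVP; on them electronic energies in the gas phase, barriers from the separated molecules. From M06-2X/def2-TZVP to ωB97M-V/def2-TZVP this step's barrier goes from 60.9 kcal/mol to 59.0 kcal/mol: by -1.9 kcal/mol. The 193 steps of its class computed alike show -1.5 kcal/mol in the median for that change, eight of ten between -2.3 kcal/mol and -0.9 kcal/mol: this step lies inside that span. For a next step of this class computed alike, add the class's median to its barrier at M06-2X/def2-TZVP and allow 0.8 kcal/mol either way for the barrier at ωB97M-V/def2-TZVP: the sum lay that near in eight of ten or more of the steps counted. If nothing is added, this step's barrier at M06-2X/def2-TZVP is 1.9 kcal/mol off the one at ωB97M-V/def2-TZVP; the class's median added gives a sum of 59.4 kcal/mol, 0.4 kcal/mol away: within the allowance. This step is itself among the 193 steps counted.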